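The step as drawn is `Fc1cc(F)cc([C@:3]23[CH:9]=[CH:6][C@H:7]([CH:5]=[CH:1]2)[CH2:8][CH2:10]3)c1>>Fc1cc(F)cc(-[c:3]2[cH:9][cH:6][cH:7][cH:5][cH:1]2)c1.[CH2:8]=[CH2:10]`. Of the two bridgehead carbons of the reactant, C3 carries a difluorophenyl group, with both fluorine atoms meta to the point of attachment, and C7 carries a hydrogen atom. As drawn, from left to right, this step is a retro-Diels-Alder loss of an alkene from a bicyclooctadiene to an arene. Three bridges of two carbons each join C3 to C7. In the first bridge, C3 is bonded to C9, C9 to C6 by a double bond, and C6 to C7. In the second, C3 is bonded to C1, C1 to C5 by a double bond, and C5 to C7. The third bridge is saturated: C3 is bonded to C10, C10 to C8, and C8 to C7. Each of C1, C5, C6 and C9 bears one hydrogen atom, and each of C8 and C10 bears two. No other substituent stands on the bicyclic frame, and no bond of the aryl ring is among those that change. Two bonds break, C3-C10 and C7-C8, and these are the two that tie the saturated bridge to the bridgeheads. C8-C10 rises to a double bond, and that bridge leaves as ethene, `C=C`. C3-C9, C3-C1, C6-C7 and C7-C5, all drawn as single bonds in the reactant, gain double-bond character, while C9-C6 and C5-C1 give up part of theirs. The new ring in `Fc1cc(F)cc(-[c:3]2[cH:9][cH:6][cH:7][cH:5][cH:1]2)c1` is a benzene ring made of the two unsaturated bridges and both bridgeheads, with the aryl group on C3 now forming a biaryl link and the hydrogen atom still on C7. Geometries from B3LYP-D3(BJ)/def2-SVP; on them electronic energies in the gas phase, barriers from the reactant at its lowest located minimum. This step's barrier is 27.3 kcal/mol at B3LYP/def2-SVP and 26.5 kcal/mol at B3LYP-D3(BJ)/def2-SVP: it moves by -0.8 kcal/mol. That move has a median of -1.0 kcal/mol in its class (78 steps computed alike) and runs from -1.5 kcal/mol to -0.8 kcal/mol in eight of ten: this step lies at the upper edge of that span. The barrier at B3LYP/def2-SVP with the class's median added came within 0.5 kcal/mol of the barrier at B3LYP-D3(BJ)/def2-SVP in eight of ten or more of these steps: allow for as much on a next step of the class. For this step too the sum came within the allowance: 26.3 kcal/mol, 0.2 kcal/mol from its barrier at B3LYP-D3(BJ)/def2-SVP.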